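`[cH:8]1[cH:9][n:6][n:10][cH:5][n:2]1.CN(C)C(=O)[CH:7]=[CH2:3]>>CN(C)C(=O)[C@H:7]1[C@@H:5]2[N:10]=[N:6][C@@H:9]([CH:8]=[N:2]2)[CH2:3]1`

`[cH:8]1[cH:9][n:6][n:10][cH:5][n:2]1.CC(C)(C)[CH:7]=[CH2:3]>>CC(C)(C)[C@H:7]1[C@@H:5]2[N:10]=[N:6][C@@H:9]([CH:8]=[N:2]2)[CH2:3]1`

Taken from left to right as drawn, each of the two reactions is a Diels-Alder reaction of an azine with an alkene or allene.

One change separates the two structures: the group on C7, a dimethylcarbamoyl group in the dimethylcarbamoyl member and a tert-butyl group in the tert-butyl member. Left-hand side of each reaction: two separate molecules. One is the azine, a six-membered ring running C8, C9, N6, N10, C5, N2 and back to C8. The other is the alkene, with C7 double-bonded to the terminal methylene carbon C3. Right-hand side: one bicyclic molecule with bridgeheads C5 and C9, joined by three two-atom bridges, N6-N10, C8-N2 and C3-C7.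

Same bond changes in both members. New bonds: C9-C3 and C5-C7. C3-C7 drops to a single bond, and so do C9-N6, N10-C5, C8-C9 and C5-N2. N6-N10 and C8-N2 rise to double bonds. Note for later: the changed group sits directly on an atom whose bonds change, on both sides. On the left-hand side, C7 is an alkene carbon. On the right-hand side, C7 is a ring carbon bonded to C3 and to the bridgehead C5.

Neither the kind of energy nor the level changes: each number is an electronic reaction energy at B3LYP-D3(BJ)/def2-SVP; two reaction energies within 1.0 kcal/mol of each other are too close to call; otherwise the more negative one is named as the lower; the four numbers rest on the structures optimised in the gas phase; a reaction energy is, for both members, the difference between the separate, relaxed molecules of the two sides, left-hand side subtracted from right-hand side.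

For the reaction energy in the gas phase the calculation returns -16.9 kcal/mol for the dimethylcarbamoyl member and -15.5 kcal/mol for the tert-butyl member; the dimethylcarbamoyl member's reaction energy is the lower of the two, by 1.4 kcal/mol.

In a conductor-like polarizable continuum model of acetonitrile the reaction energy of the dimethylcarbamoyl member is -15.1 kcal/mol and that of the tert-butyl member -14.6 kcal/mol, 0.5 kcal/mol from each other: no lower member is named.

The tert-butyl member's reaction energy less the dimethylcarbamoyl member's equals the energy of an exchange on paper, in which the tert-butyl member's reaction runs forwards and the dimethylcarbamoyl member's backwards.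

Putting the conductor-like model of acetonitrile in place of the gas phase shifts the dimethylcarbamoyl member's reaction energy by +1.8 kcal/mol and the tert-butyl member's by +0.9 kcal/mol; with its sign, the difference is +1.4 kcal/mol before and +0.5 kcal/mol after the change, 0.9 kcal/mol apart.

The count for this class covers 319 pairs built from 277 reactions: 0.7 kcal/mol is the median size of a difference's change, 1.5 kcal/mol that of a reaction energy's shift; in eight pairs out of ten the change is 1.3 kcal/mol or less; a lower member is named in the gas phase in 233 pairs; in the conductor-like model of acetonitrile that member stays lower in 207, gives way in none, and the call is too close in 26; this pair is one of the pairs counted for the class.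

If a pair is a new one of this class, the difference in the gas phase is kept as the estimate in the conductor-like model of acetonitrile, with 1.3 kcal/mol either way covering eight cases out of ten; the ranking is kept in 207 of 233 ranked pairs; for a single reaction energy the median shift is 1.5 kcal/mol: at least twice a difference's 0.7 kcal/mol; agreement between the two settings is counted; the accuracy of the continuum model is a separate matter.

Carried over unchanged, this pair's difference would be off by 0.9 kcal/mol, within the 1.3 kcal/mol allowed; the dimethylcarbamoyl member lies lower in the gas phase, while in the conductor-like model of acetonitrile no lower member can be named.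

How often such an estimate holds was counted on some computed cases of the class; for further cases it may hold less often.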